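On seeing the two structures, the forecaster thought of a ring closure in which a four-carbon chain and a two-carbon alkene join at both ends. The drawn reaction is `Br/[CH:5]=[CH:1]/[CH:2]=[CH2:9].CC(=O)[C:4](C)=[CH2:6]>>CC(=O)[C@:4]1(C)[C@H:5](Br)[CH:1]=[CH:2][CH2:9][CH2:6]1`, and partner A is `[CH2:9]=[CH:2]/[CH:1]=[CH:5]/Br`, which bears C1, C2, C5 and C9, and partner B is `[CH2:6]=[C:4](C)C(C)=O`, which bears C4 and C6. In partner A the chain runs from C5, which carries the bromine, through C1 and C2 to the methylene end C9. In partner B the alkene carbon C4 carries both a methyl group and the acetyl group, while C6 is a plain methylene end. Two bonds form, C9-C6 and C5-C4, and the product is a six-membered ring in which C4 has four carbon neighbours.

The forecaster reasoned that the acetyl group would draw electron density out of the alkene of the ketone. It reasoned that the carbon remote from the acetyl group, C6, should be the most depleted position. The diene end remote from the bromine, C9, was expected to deliver density there, so the C9-C6 contact should be the tighter of the two at the saddle point. For the other end, the forecaster argued that C5 with its bromine would meet a carbon already loaded with two substituents. That junction was expected to be electronically less well paired too, so the C5-C4 separation should stay clearly greater than that of C9-C6.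

On the barrier, the forecaster assumed that the methyl group on C4 would push against the diene and against the bromine. Building the quaternary carbon should cost something as well, and the bromine was expected to help only mildly. The forecaster concluded that the barrier would lie somewhat above that of an unsubstituted pair of the same kind. As to the look of the saddle point, the forecaster judged that one bond would be advanced while the other would still be remote. Overall bonding should then be intermediate, and the transition state was expected to be central.

The optimised saddle point is a ring of six reacting atoms, endo, with the diene s-cis, and the path has a single stage. At the methylene ends the geometry has C9-C6 measuring 2.00 Å at the transition state; the forecast of 2.05 Å for C9-C6 was 0.05 Å too long, which counts as a hit. At the substituted ends the same structure shows C5-C4 measuring 2.69 Å. Regarding this distance, the forecast of 2.45 Å for C5-C4 was 0.24 Å too short. For reference, the closed ring has C9-C6 measuring 1.53 Å at the product end of the path and C5-C4 measuring 1.55 Å.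

The energy comes next, and its convention needs stating once: the level is ωB97M-V/def2-TZVP//B3LYP-D3(BJ)/def2-SVP in the gas phase and the energies are given in electronic energy, unless something else is named; a barrier is counted from the separated molecules. The geometry level itself yields a barrier of 9.3 kcal/mol in electronic energy above the separated molecules at B3LYP-D3(BJ)/def2-SVP in the gas phase. That figure can be taken apart into the cost of deforming each molecule and what the deformed molecules recover from each other. Deformation requires 17.1 kcal/mol of electronic energy to distort partner A into its transition-state shape at B3LYP-D3(BJ)/def2-SVP in the gas phase and 13.5 kcal/mol of electronic energy to distort partner B into its transition-state shape at B3LYP-D3(BJ)/def2-SVP in the gas phase. Against these stands an electronic interaction energy of -21.2 kcal/mol between the two distorted partners at the transition state at B3LYP-D3(BJ)/def2-SVP in the gas phase. The ring closure as a whole has a -45.1 kcal/mol reaction energy in electronic energy between the separate, relaxed molecules of the two sides at ωB97M-V/def2-TZVP//B3LYP-D3(BJ)/def2-SVP in the gas phase. With the refined single-point energy the calculation finds a barrier of 17.6 kcal/mol in electronic energy above the separated molecules at ωB97M-V/def2-TZVP//B3LYP-D3(BJ)/def2-SVP in the gas phase. The blind forecast of 21.0 kcal/mol for the barrier in electronic energy above the separated molecules at ωB97M-V/def2-TZVP//B3LYP-D3(BJ)/def2-SVP in the gas phase was 3.4 kcal/mol too high.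

What remains is how far bonding has come at the saddle point. Here by bond order is meant the Wiberg bond order in the IAO basis, by charge the IAO charge, at B3LYP-D3(BJ)/def2-SVP. In the analysis of the two new bonds, C9-C6 stands at 49% of its change in bond order at the transition state, and C5-C4 stands at 18% of its change in bond order. The accompanying measure is a synchronicity of 0.54 at the transition state. Within the diene, the bond that becomes the ring alkene shows a C2-C1 bond order of 1.33 at the transition state, and the alkene of partner B shows a C6-C4 bond order of 1.41. The shift of charge between the molecules is also available: partner A has given up 0.08 e of charge at the transition state. Over both new bonds, on average the two forming bonds stand at 34% of their change in bond order at the transition state. On the position of the saddle point along the path, the blind forecast that the transition state would be central does not hold: this is an early transition state.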